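Start with what is drawn. The reactant `CC(=O)C[CH:9](N)[C:6]#[N:7]` has a central carbon, C9, that bears four different things: a hydrogen, an amino group, a methylene group that leads on to a methyl ketone, and the cyano group, attached through its carbon C6. The nitrogen of that cyano group is N7. In the product `CC(=O)C[CH:9](N)[N+:7]#[C-:6]` the same two-atom unit is still there, but it has been turned round. Now N7 is attached to C9, and C6 sits at the outer end with a formal negative charge, while N7 carries the formal positive one. Two bonds have to change. C9-C6 breaks, and C9-N7 forms. C9, C6 and N7 make up a ring of three atoms at the transition state.

What would one expect from this drawing alone? The forecaster pictured the cyano unit sliding sideways across C9 as a nearly intact, anion-like fragment, with C9 expected to take on cation-like character. The forecaster reasoned that the lone pair of the amino group would support such a centre and bring the barrier down. It reasoned that the methylene group and the distant ketone would do nothing much to help. The forecaster argued that a strong carbon-carbon bond would still have to be given up, so the cost should stay high for a rearrangement within one molecule. On the sequence, the forecaster thought that the old bond would stretch as C9 moved toward the middle of the cyano unit, and that the new bond would close only beyond the bridged arrangement. That bridged arrangement was expected to be the transition state, lying midway along the change. The forecaster pictured a continuous path over a single saddle.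

Now follow the path from the nitrile end. Two conventions are needed: barriers are counted from the minimum at the reactant end of the path; unless something else is named they are given in electronic energy, in the gas phase, at B3LYP-D3(BJ)/def2-SVP, and the bond orders are of Wiberg's kind, in the IAO basis. The place to look at to begin with is the old link between C9 and the cyano carbon, with an eye on how close the nitrogen stands. 24% into the stretch of the path in which the bonds change, the electronic energy at B3LYP-D3(BJ)/def2-SVP in the gas phase stands at 43.5 kcal/mol above the minimum at the reactant end of the path; C9-N7 is 2.48 Å long (bond order 0.09), C9-C6 is 1.98 Å long (0.52).

The next question is how high the top is. The calculation gives a 48.4 kcal/mol barrier in electronic energy above the minimum at the reactant end of the path at B3LYP-D3(BJ)/def2-SVP in the gas phase. With the second functional on the same geometries it gives a 46.9 kcal/mol barrier in electronic energy above the minimum at the reactant end of the path at ωB97M-V/def2-TZVP//B3LYP-D3(BJ)/def2-SVP in the gas phase. On the height: the blind forecast of 38.0 kcal/mol for the barrier in electronic energy above the minimum at the reactant end of the path at B3LYP-D3(BJ)/def2-SVP in the gas phase came out 10.4 kcal/mol too low. On where the top lies: the blind forecast that the transition state would be central holds: judged by how far the bond changes have come, the transition state is central.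

Beyond the top, the thing to watch is the contact between C9 and the nitrogen, and what remains of the link to C6. 76% into the stretch of the path in which the bonds change, the electronic energy at B3LYP-D3(BJ)/def2-SVP in the gas phase stands at 42.4 kcal/mol above the minimum at the reactant end of the path; C9-N7 is 1.92 Å long (bond order 0.48), C9-C6 is 2.50 Å long (0.10).

On the sequence of the two bonds: the blind forecast that C9-C6 would change before C9-N7 along the path holds: along the path C9-C6 changes before C9-N7. On the shape of the path as a whole: the forecast that the path would run in one stage holds: the path runs in one stage.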